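Looking at the two structures, the forecaster pictured one cyclic allyl transfer from boron to the carbonyl carbon. It reasoned that the empty orbital on boron would bind the carbonyl oxygen and that this should make the carbonyl carbon electrophilic. The forecaster argued that the strong boron-oxygen bond being made would pay for the weaker boron-carbon bond being given up. It reasoned that the two ring oxygens on boron would already feed the empty orbital, so the boron should be only a moderate electrophile and the barrier should stay away from very low values. The forecaster thought that the aldehyde partner would meet little resistance at carbon. It expected the boat fold of the reacting ring to cost something through eclipsing and through a poorer alignment of the allyl end with the carbonyl carbon, so the barrier should lie clearly over that of a chair. For the geometry the forecaster reasoned that coordination to boron would lead, so the boron-oxygen contact should already be close to a bond while the carbon-carbon contact would still be long. The forecaster judged that these two opposite leanings would balance out and that the saddle point should count as central.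

Bookkeeping for myself, read straight off the drawings: partner A is `[CH2:2]=[CH:5][CH2:1][B:8]1OCCO1`, which bears C1, C2, C5 and B8, and partner B is `[CH2:3]=[O:4]`, which bears C3 and O4. C2-C3 forms and B8-O4 forms, while C1-B8 breaks. C5-C1 rises to a double bond, C2-C5 drops to a single bond, and O4-C3 drops to a single bond. The whole labelled step is `C1CO[B:8]([CH2:1][CH:5]=[CH2:2])O1.[CH2:3]=[O:4]>>C1CO[B:8]([O:4][CH2:3][CH2:2][CH:5]=[CH2:1])O1`. The reacting atoms B8, C1, C5, C2, C3 and O4 make a ring of six atoms at the transition state, and the shape on this path is the boat.

Now the computed geometry, starting with the carbon-carbon contact. The optimised saddle point has a C2-C3 distance of 2.28 Å at the transition state, to be set against a C2-C3 distance of 1.53 Å at the product end of the path. The blind forecast of 2.25 Å for C2-C3 at the transition state is 0.03 Å shorter than the calculated value and counts as a hit. On the boron side the same structure shows a B8-O4 distance of 1.54 Å, and the path ends with a B8-O4 distance of 1.35 Å at the product end of the path. For this contact, the blind forecast of 1.65 Å for B8-O4 at the transition state is 0.11 Å longer than the calculated value and counts as a hit. The departing bond goes from a C1-B8 distance of 1.58 Å at the reactant end of the path to a C1-B8 distance of 1.74 Å at the transition state.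

Next question: how high is the climb? A convention to fix beforehand: what follows is electronic energy at ωB97M-V/def2-TZVP on geometries from B3LYP-D3(BJ)/def2-SVP in the gas phase wherever nothing else is named, with each barrier counted from the complex of the two partners. The number to keep in my head is a 15.2 kcal/mol barrier in electronic energy above the complex of the two partners at ωB97M-V/def2-TZVP//B3LYP-D3(BJ)/def2-SVP in the gas phase. The blind forecast of 21.0 kcal/mol for the barrier in electronic energy above the complex of the two partners at ωB97M-V/def2-TZVP//B3LYP-D3(BJ)/def2-SVP in the gas phase lies 5.8 kcal/mol over the calculated value. The other end of the path is reached with a reaction energy of -39.0 kcal/mol in electronic energy between the minima at the two ends of the path at ωB97M-V/def2-TZVP//B3LYP-D3(BJ)/def2-SVP in the gas phase.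

Finally, how far along are the bonds at the top? A note on terms: by bond order is meant the Wiberg bond order in the IAO basis, by charge the IAO charge, at B3LYP-D3(BJ)/def2-SVP. Bond by bond, B8-O4 has made 60% of its change in bond order at the transition state, C2-C3 has made 30% of its change in bond order, and C1-B8 has made 28% of its change in bond order. In the calculation the three forming and breaking bonds have made 39% of their change in bond order on average. As to where the saddle point lies on the path, the blind forecast that the transition state would be central does not hold: the saddle point is early.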